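In the reaction as drawn, `C/[CH:2]=[CH:9]/[CH2:3][SiH2:1]c1cccc([N+](=O)[O-])c1>>C[C@H:2]([CH:9]=[CH2:3])[SiH2:1]c1cccc([N+](=O)[O-])c1`, a methyl group and one hydrogen sit on C2, one hydrogen on C9 and two hydrogens on C3, and Si1 bears two hydrogens and a benzene ring with a nitro group meta to silicon. As drawn, from left to right, this step is a 1,3-silyl shift of an allylsilane. The reactant is an open chain of four carbons, running from the methyl carbon through C2 and C9 to C3, with silicon attached at the C3 end. Its one carbon-carbon double bond lies between C2 and C9, and the methyl group and C3 stand trans across it. Si1 is joined to C3, to the ipso carbon of the ring and to its two hydrogens. C2 and C3 are the two ends of the allyl unit, with C9 between them, and Si1 is bonded to one end in the reactant and to the other end in the product. Four bonds change in this step. Si1-C3 breaks and Si1-C2 forms. C9-C2 drops to a single bond, and C3-C9 rises to a double bond. The product has a terminal vinyl group, made up of C9 and C3, attached to C2. C2 now bears Si1, the methyl group, the vinyl group and one hydrogen; these four different substituents make it a stereocentre, and the drawing gives it one defined configuration. C3 is now a methylene end. The aryl ring, its nitro group and the two hydrogens on Si1 are drawn unchanged on both sides. Gas phase, electronic energies, barriers from the reactant at its lowest located minimum; the geometries come from B3LYP-D3(BJ)/def2-SVP. This step's barrier reads 49.8 kcal/mol at B3LYP-D3(BJ)/def2-SVP and 47.7 kcal/mol at B3LYP-D3(BJ)/def2-TZVP, a move by -2.1 kcal/mol. Of its class 34 steps are computed alike: for them that move has a median of -1.3 kcal/mol, and eight of ten lie between -1.6 kcal/mol and -1.1 kcal/mol: this step lies under the lower end of that span. The barrier at B3LYP-D3(BJ)/def2-SVP with the class's median added came within 0.3 kcal/mol of the barrier at B3LYP-D3(BJ)/def2-TZVP in eight of ten or more of these steps: allow for as much on a next step of the class. This step's own sum, 48.5 kcal/mol, misses its barrier at B3LYP-D3(BJ)/def2-TZVP by 0.8 kcal/mol: more than the allowance.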